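How far along its path does the saddle point of this step lie, and does it stand where the saddle points of its class stand?

Let us begin at the reactant end of the path, before any bond has started to change. Two molecules are there, and the whole change as drawn is `[BH3-:8][NH3+:4].Fc1cccc([C:7](C(F)(F)F)=[O:9])c1>>[BH2:8][NH2:4].Fc1cccc([C@H:7](C(F)(F)F)[OH:9])c1`. As drawn, from left to right, this step is a transfer of two hydrogens from an amine borane to a carbonyl group.

Take the two molecules one at a time. The left one is `[BH3-:8][NH3+:4]`. Its boron atom, B8, carries three hydrogens, among them H8, and its nitrogen atom, N4, carries three hydrogens, among them H4. B8 and N4 are joined to each other by a single bond, with a formal negative charge on B8 and a formal positive charge on N4. Neither atom bears a carbon group: beyond each other, they carry hydrogens alone.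

The right one is `Fc1cccc([C:7](C(F)(F)F)=[O:9])c1`, a ketone. Its carbonyl carbon, C7, is double-bonded to the oxygen O9. C7 also bears two groups: a trifluoromethyl group, whose three fluorine atoms stand on the carbon next to C7, and an aromatic ring. That ring carries one fluorine, meta to the ring carbon joined to C7. O9 is bonded to C7 alone.

Now follow the two hydrogens. Two bonds break: B8-H8 and H4-N4. Two bonds form: H8-C7 and H4-O9. H8 thus moves from boron to carbon and H4 from nitrogen to oxygen, in the same step. C7-O9 drops to a single bond.

At the product end there are again two molecules. One is `Fc1cccc([C@H:7](C(F)(F)F)[OH:9])c1`, an alcohol. Its carbon C7 now carries the former H8, the oxygen O9 with the former H4 on it, the trifluoromethyl group and the ring: four different groups, with the configuration fixed in the drawing. The other is `[BH2:8][NH2:4]`, in which B8 and N4 each carry two hydrogens. The formal charges are gone from both atoms, and a single bond is drawn between them, as on the reactant side.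

Counted from the complex of the two partners, the energies are electronic, at B3LYP-D3(BJ)/def2-SVP in the gas phase; how far a bond has come is measured by the share made of its change in Wiberg bond order from end to end of the path. 7.1 kcal/mol is the barrier, -21.2 kcal/mol the reaction energy. The saddle point in numbers: H4-O9 1.44 Å (bond order 0.24), H8-C7 1.43 Å (bond order 0.38), H4-N4 1.11 Å (bond order 0.66) and B8-H8 1.36 Å (bond order 0.53). There the four forming and breaking bonds have come 34% of their way on the mean; in its class, 235 steps computed alike, the median is 38% and eight of ten lie between 34% and 40%: this step lies at the lower edge of that span, within a point of its end. Of these steps the half with a reaction energy of -17.5 kcal/mol or under has its saddle points at a median of 36%, the other half at 39%: in this class the bonds have come less far at the saddle points of the more downhill steps; this step is of the more downhill half. Three classes, computed alike and ordered by their median reaction energies, each with that median and, behind it, the median of how far the bonds have come at its saddle points: a Diels-Alder reaction, 3,936 steps: -35.1 kcal/mol, 35%; this step's class, 235 steps: -17.5 kcal/mol, 38%; a Nazarov cyclisation, 147 steps: -5.0 kcal/mol, 41%. A next step of this step's class has 4 points to allow for around the class's median: eight of ten or more of its steps keep within that; less far the more downhill that next step is.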